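Notes on this step, groups first. One partner is `CC(=O)[N-:2][N+:1](C)=[CH2:5]`: N2 carries an acetyl group and a formal negative charge, N1 next to it carries a methyl group and a formal positive charge, and N1 is double-bonded to C5, a methylene end with no substituent. That makes a chain of three atoms, C5, N1 and N2, with the formal charges on the two nitrogens. The other partner is `COC[C:7]#[CH:8]`: a triple bond between C7 and C8, where C8 is the terminal carbon with its hydrogen and C7 bears a methoxymethyl group. That group joins C7 through its methylene carbon, so its oxygen is not bonded to the triple bond.

The product as drawn is `COC[C:7]1=[CH:8][CH2:5][N:1](C)[N:2]1C(C)=O`. Walk round it atom by atom: N1, N2, C7, C8, C5, and back to N1. That walk is a five-membered ring with the two nitrogens adjacent. Each end of the three-atom chain has taken one end of the triple bond: C5-C8 forms between the methylene end and the terminal carbon, and N2-C7 forms between the acetyl-bearing nitrogen and the substituted carbon. N1, the middle atom of the chain, gains no new bond; C5-N1 drops to a single bond. C8-C7 drops to a double bond, and that double bond stays in the ring. The drawn product has no formal charges. The acetyl group stays on N2, the methyl group stays on N1, and the methoxymethyl group now stands on the ring carbon next to N2. C5 keeps both its hydrogens and C8 keeps its one.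

Each number in a solvent rests on single points at the gas-phase geometries, in electronic energy at B3LYP-D3(BJ)/def2-SVP, and is set against the gas phase; the barrier is counted from the complex of the two partners; up to 0.5 kcal/mol counts as about the same. For this ring closure the calculation gives a barrier of 9.2 kcal/mol in the gas phase. With the conductor-like model, acetonitrile raises the barrier by 1.2 kcal/mol; toluene raises it by 0.6 kcal/mol. With SMD, acetonitrile raises the barrier by 0.9 kcal/mol; toluene raises it by 0.3 kcal/mol: the second counts as about the same as in the gas phase. The conductor-like model and SMD lie within 0.5 kcal/mol of each other in the barrier, for each solvent. Charges are IAO charges. The labelled atoms as drawn are N1, N2, C5, C7 and C8: C5-C8 and N2-C7 form, C5-N1 drops to a single bond, and C8-C7 drops to a double bond. The labelled atoms bear 0.19 e less charge, whatever its sign, at the transition state than at the reactant end of the path. Take 100 steps computed alike whose labelled atoms bear over 0.10 e less charge, signs aside, at the transition state: acetonitrile in the conductor-like model lowers the barrier in 31 of them, leaves it about the same in 36 and raises it in 33; this step is among the 33 with the higher barrier; in SMD acetonitrile raises this step's barrier.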